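Let us begin with what the forecaster could see: the structures, the bonds that change, the level, the medium and the question put to it. It could see no number of the calculation. We write the step on the board as it saw it: `O[C@H]1[C@@H]([C@H](OC(=O)/C=C/c2ccc(cc2)O)[C@@H]([C@]([C@@]([NH2+:7]CCC)([O-:5])OCC(F)(F)F)(O)C1)O)O.c1c[c:9](=[O:4])[nH:10]cc1>>[C@@H]1(O)C[C@@](O)([C@H]([C@@H](OC(/C=C/c2ccc(cc2)O)=O)[C@H]1O)O)[C@](OCC(F)(F)F)([OH:5])[NH:7]CCC.c1c[n:10][c:9](cc1)[OH:4]`. As drawn, the step is a proton relay through 2-pyridone which converts a zwitterionic tetrahedral adduct into the neutral one.

Let us read the drawing slowly. In the substrate N7 carries H7 and a positive formal charge. O5 has a negative formal charge and is bonded to the same carbon as N7 and a trifluoroethoxy group. In the pyridone H10 is on N10, and O4 is on C9, the neighbour of N10. Two bonds form, O5-H10 and H7-O4, and two break, N7-H7 and N10-H10.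

What can someone do with this drawing alone? The forecaster reasoned that charges on atoms bonded to the same carbon would be very costly in the gas phase. It expected O5 to be by far the strongest base present and the ammonium centre to be a strong acid. The forecaster concluded that neutralising the charges should release a lot of energy, even after paying for what it mistook for the less favourable tautomer (in the gas phase the hydroxypyridine is slightly more stable than the pyridone). The barrier should then be mostly the cost of moving the two protons together. The transfer from N10 to the strongly basic O5 should be the more advanced of the two, so N10-H10 should be clearly stretched at the saddle point. The forecaster reasoned that N7-H7 would be lengthened less, since O4 would gain basicity only as N10 gave up its proton. The forecaster thought the acidic ammonium centre would then give up H7 readily.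

Now we turn to the calculation and its terms. Energies and geometries were obtained with the neural network potential OrbMol v2. We note the measure is gas-phase electronic energy, from the minimum on the reactant side; at the reactant end the molecules lie together as a single complex.

How high is the climb? The calculation finds a 5.9 kcal/mol barrier. The blind forecast of 3.0 kcal/mol for the barrier proved 2.9 kcal/mol too low. This step carries a reaction energy of -1.4 kcal/mol, from start to end of the path, where the products stay together as one complex. At this level, and from complex to complex, the step releases less energy than the forecaster expected. Only one starting conformer and arrangement of the partners was followed.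

Now we look at the saddle point itself, beginning with the two bonds that form. We read O5-H10 at 1.13 Å at the transition state, beside H7-O4 measuring 1.37 Å in the transition state. H7-O4 at the saddle, 1.37 Å, is longer than O5-H10, 1.13 Å. For comparison we set down O5-H10 at 1.00 Å at the path's end and H7-O4 at 1.00 Å at the product end.

GFN2-xTB yielded the bond orders, of Wiberg's kind. The two forming bonds carry an O5-H10 bond order of 0.52 at the transition state and an H7-O4 bond order of 0.28. The carbon-oxygen bond of the pyridone shows an O4-C9 bond order of 1.36. On the breaking side we find an N7-H7 bond order of 0.59 and an N10-H10 bond order of 0.34.

That leaves the lengths of the two bonds that break. We write down N7-H7 at 1.04 Å at the start of the path and N10-H10 at 1.05 Å at the path's reactant end. Then we add N7-H7 at 1.15 Å at the transition state. The forecast of 1.20 Å for N7-H7 turned out 0.05 Å too long. For the other bond we write N10-H10 at 1.37 Å in the transition state. The guess of 1.30 Å for N10-H10 turned out 0.07 Å too short. The potential mimics ωB97M-V with def2-TZVPD. The energy of the saddle point was lowered by three tenths of a kcal/mol, to agree with DFT on related steps. Zero-point energy is not part of the electronic energies, and a hydrogen moves in this step.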